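What does the transition state of this azide and alkyne look like, and how high is its barrier?

Begin with what the forecaster could see: the structures, the bonds that change, the level, the medium and the question asked. What it could not see was any number from the calculation. Here is the step as drawn: `O=[N+]([O-])c1ccc([N:5]=[N+:1]=[N-:3])cc1.FC(F)C[C:8]#[CH:6]>>O=[N+]([O-])c1ccc(-[n:5]2[n:1][n:3][cH:6][c:8]2CC(F)F)cc1`. As drawn, from left to right, this step is a 1,3-dipolar cycloaddition of an azide to an alkyne. Partner A is `[N-:3]=[N+:1]=[N:5]c1ccc([N+](=O)[O-])cc1`, which bears N1, N3 and N5, and partner B is `[CH:6]#[C:8]CC(F)F`, which bears C6 and C8.

Look at partner A first. Its benzene ring carries a nitro group and, opposite that group, the azide chain: N5 sits on the ring, N1 is the middle nitrogen and N3 is the end of the chain. Partner B ends in C6, which carries the hydrogen of the alkyne, while C8 carries the methylene group leading to the difluoromethyl end. Two bonds form, N5-C8 and N3-C6. The product holds a five-membered ring of three nitrogens and two carbons, with the aryl group on one nitrogen and the fluorinated chain on the neighbouring carbon.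

Now follow the forecaster from those drawings. The forecaster reasoned that the nitro group would pull electron density from the azide. It expected the difluoroethyl chain to weaken the alkyne slightly as a donor. The forecaster judged that the two effects would roughly cancel, and that the cost of bending both linear partners toward the ring would weigh heaviest in the barrier. It expected the meeting of the aryl-bearing N5 with the substituted C8 to add to that barrier as well. For the geometry, the forecaster thought that N3 and C6 would make the shorter contact, and that N5 and C8 would make the longer one. Both partial bonds should stay short of full formation, with both partners already bent out of line. The forecaster concluded that the saddle point would lie near the midpoint of the path, and that it would look like neither end.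

With that in hand, turn to the calculation. The path runs in one stage, and the saddle point carries a single imaginary frequency of 396i cm-1. The optimised structure has an N5-C8 distance of 2.28 Å at the transition state, and the forecast of 2.30 Å for N5-C8 is 0.02 Å longer than the calculated value and counts as a hit. The other forming bond stands at an N3-C6 distance of 2.07 Å. The forecast of 2.12 Å for N3-C6 is 0.05 Å longer than the calculated value and counts as a hit. For comparison, the path ends with an N5-C8 distance of 1.37 Å at the product end of the path and an N3-C6 distance of 1.36 Å.

Now the bonding itself, and a convention first: the charges are IAO charges and the bond orders are of Wiberg's kind, in the IAO basis, at B3LYP-D3(BJ)/def2-SVP. The saddle point has a bond order of 0.24 for N5-C8 at the transition state and a bond order of 0.35 for N3-C6. Inside the partners stand a bond order of 2.12 for N1-N3 and a bond order of 2.52 for C8-C6. N5-C8 has made 20% of its change in bond order, and N3-C6 has made 26% of its change in bond order. The two forming bonds have made 23% of their change in bond order on average, with a synchronicity of 0.86 at the transition state. On where the saddle point sits along the path: the blind forecast that the transition state would be central does not hold: the saddle point is early. Between the partners, partner A has taken up 0.06 e of charge at the transition state, and partner B has given up 0.06 e of charge at the transition state.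

That leaves the energy. One more convention comes first: what follows is electronic energy at ωB97M-V/def2-TZVP on geometries from B3LYP-D3(BJ)/def2-SVP in the gas phase, with each barrier counted from the complex of the two partners, wherever nothing else is named. Bending the partners into the saddle shape has a price. The electronic distortion energy of partner A at B3LYP-D3(BJ)/def2-SVP in the gas phase, 19.4 kcal/mol, is larger than that of partner B, 8.3 kcal/mol. Against it stands an electronic interaction energy of -14.0 kcal/mol between the two distorted partners at the transition state at B3LYP-D3(BJ)/def2-SVP in the gas phase. The step as a whole has a -64.2 kcal/mol reaction energy in electronic energy between the minima at the two ends of the path at ωB97M-V/def2-TZVP//B3LYP-D3(BJ)/def2-SVP in the gas phase. How high, then, is the climb? One set of structures, the saddle point and the minima on both sides as optimised at B3LYP-D3(BJ)/def2-SVP, gives a barrier in electronic energy above the complex of the two partners in the gas phase of 19.7 kcal/mol at B3LYP-D3(BJ)/def2-SVP, 25.8 kcal/mol at M06-2X/6-311+G(d,p), 21.0 kcal/mol at PBE0-D3(BJ)/def2-TZVP, 25.1 kcal/mol at ωB97X-D/6-311+G(d,p) and 24.7 kcal/mol at ωB97M-V/def2-TZVP. The blind forecast of 24.0 kcal/mol for the barrier in electronic energy above the complex of the two partners at ωB97M-V/def2-TZVP//B3LYP-D3(BJ)/def2-SVP in the gas phase lies 0.7 kcal/mol under the calculated value and counts as a hit.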